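Which bonds have to be made and broken in `C[C:3]([CH3:5])=[C:2](c1ccc(Cl)cc1)[CH:7]=[O:9]>>C[C:3](=[CH2:5])/[C:2](c1ccc(Cl)cc1)=[CH:7]\[OH:9]`? H5-O9 has to form, and H5-C5 has to break.

The step drawn here, read from left to right, is a [1,5] sigmatropic shift of hydrogen from a methyl group, cis to the carbonyl group, to the oxygen of an enone or enal, giving a dienol.

What is the reactant? It is the enal `C[C:3]([CH3:5])=[C:2]([CH:7]=[O:9])c1ccc(Cl)cc1`. C3-C2 is its carbon-carbon double bond. C3 carries two methyl groups, and C5 is the carbon of one of them, with H5 among its three hydrogens. C2 carries a para-chlorophenyl ring and C7. C7 is the carbonyl carbon: it bears one hydrogen and is joined to O9 by a double bond.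

How are the two ends of the shift connected? Five heavy atoms lie in a chain, C5, C3, C2, C7 and O9, with H5 on C5 at one end and the carbonyl oxygen, which bears no hydrogen, at the other.

What is new in the product? The product is the dienol `[CH2:5]=[C:3](C)/[C:2](=[CH:7]\[OH:9])c1ccc(Cl)cc1`. O9 now bears the former H5 as a hydroxyl group. C5-C3 rises to a double bond, and C5 becomes a methylene end. C2-C7 rises to a double bond. C3-C2 drops to a single bond, and C7-O9 drops to a single bond.

Both barriers start from the reactant at its lowest located minimum; B3LYP-D3(BJ)/def2-SVP, gas phase, is the level of geometries, harmonic frequencies and energies alike; in this class one molecule passes through the saddle point.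

No vibration is ever at rest; what all of them keep at absolute zero is the zero-point energy, and its change enters the barrier.

This step's barrier goes from 25.5 kcal/mol in electronic energy to 23.0 kcal/mol with zero-point energy: by -2.5 kcal/mol.

The class is counted over 225 steps: their median correction is -2.6 kcal/mol, and four in five of them fall between -2.8 kcal/mol and -2.5 kcal/mol; the step told here lies at the upper end of that range.

The rule to carry over: electronic barrier less 2.6 kcal/mol gives the barrier with zero-point energy, within 0.2 kcal/mol for at least four in five counted steps.

For this step the median correction gives 22.9 kcal/mol, the computed barrier 23.0 kcal/mol: a gap of 0.1 kcal/mol, inside the margin.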